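Read the drawing of `C[C:2](=[O:8])/[CH:9]=[C:4](/c1ccncc1)[CH3:5]>>C/[C:2]([OH:8])=[CH:9]/[C:4](c1ccncc1)=[CH2:5]` from the carbonyl end. C2 carries a methyl group as well as the oxygen O8, and its neighbour C9 carries one hydrogen. C4, the other alkene carbon, carries a pyridine ring, joined through the ring carbon opposite the ring nitrogen, and also the methyl carbon C5, one of whose three hydrogens is H5.

As drawn, from left to right, this step is a [1,5] sigmatropic shift of hydrogen from a methyl group, cis to the carbonyl group, to the oxygen of an enone or enal, giving a dienol.

The molecule on the left is an open-chain ketone with a carbon-carbon double bond, C4-C9, next to its carbonyl group, C2-O8. The molecule on the right is an open-chain dienol, with a hydroxyl group on C2 and a methylene end at C5. The chain C5, C4, C9, C2, O8 runs five atoms from the carbon that gives up H5 to the oxygen that takes it. H5-O8 forms. H5-C5 breaks. C5-C4 rises to a double bond, and C9-C2 rises to a double bond. C4-C9 drops to a single bond, and C2-O8 drops to a single bond. In the dienol the pyridine ring stands on C4, the inner carbon of the new methylene unit, and the methyl group stands on C2, the carbon that bears the hydroxyl group.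

Geometries, harmonic frequencies and energies are all computed at B3LYP-D3(BJ)/def2-SVP in the gas phase; a reaction energy here is the product side's energy less the reactant side's, taken between the reactant and the product, each at its lowest located minimum; in this class one molecule becomes another. This step's reaction energy: 9.9 kcal/mol in electronic energy, 10.4 kcal/mol with zero-point energy; the correction is +0.5 kcal/mol. Every vibration keeps some energy even at absolute zero, its zero-point energy; as many molecules leave as entered, and what changes is how stiff the vibrations are. Class aside, over 14,077 computed steps in which one molecule becomes another, none larger than 26 non-hydrogen atoms, the corrections centre on a median of 0.0 kcal/mol, with four in five between -0.9 kcal/mol and +1.8 kcal/mol; for any such step of a class not counted here the electronic reaction energy stands as the estimate; margin 1.8 kcal/mol. For the 153 steps counted in this class alone the correction has a median of +0.8 kcal/mol and spans +0.5 kcal/mol to +1.0 kcal/mol in four cases of five; this step's own correction lies at the lower end of that range. On a further step of the class the estimate of the reaction energy with zero-point energy is its electronic reaction energy plus 0.8 kcal/mol, give or take 0.3 kcal/mol, as far as that range reaches from the median; it is the correction's spread that the margin measures: how accurate the reaction energy is at this level is another matter. Worked on this step, the rule by the count of molecules keeps 9.9 kcal/mol; computed: 10.4 kcal/mol; 0.5 kcal/mol apart, inside the count's margin of 1.8 kcal/mol. The class's rule, worked likewise: 9.9 kcal/mol plus 0.8 kcal/mol gives 10.7 kcal/mol, 0.3 kcal/mol from the computed 10.4 kcal/mol, inside the class's margin of 0.3 kcal/mol; of the two the class's rule lands nearer.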